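`N#CC[N:9]=[N+:2]=[N-:3].C[C:6]#[C:8]c1ccc(F)cc1`

Two bonds have to be made, N9-C6 and N3-C8, in the step `N#CC[N:9]=[N+:2]=[N-:3].C[C:6]#[C:8]c1ccc(F)cc1>>C[c:6]1[n:9](CC#N)[n:2][n:3][c:8]1-c1ccc(F)cc1`. No bond is drawn as breaking outright. One molecule holds a chain of three nitrogens, N9, N2 and N3, with a formal positive charge on the middle atom N2 and a formal negative charge on the terminal atom N3. N9 is the end that carries a substituent, a methylene group bearing the cyano group, and N3 carries nothing.

The other molecule holds the triple bond between C6 and C8. C6 carries a methyl group, and C8 carries a phenyl ring with fluorine in the para position. The new bonds tie the two ends of the nitrogen chain to the two carbons of the triple bond: N9 goes to the methyl-bearing C6, and N3 goes to the aryl-bearing C8. The cyano group and the fluorine take part in no drawn bond change.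

The product holds a five-membered ring of three nitrogens and two carbons. On that ring, C6 stands next to N9, and C8 stands next to N3.

The step drawn here, read from left to right, is a 1,3-dipolar cycloaddition of an azide to an alkyne.

The reaction can now be followed along its path, from the reactant end toward the product end. The path has a single stage. The setting, unless another is named: electronic energy, B3LYP-D3(BJ)/def2-SVP, the gas phase, with a barrier measured from the complex of the two partners. Bond orders are Wiberg bond orders in the IAO basis.

Where on that path does the transition state lie? The transition state is reached at 28% of the stretch of the path in which the bonds change. The atoms to watch there are N9, C6, N3 and C8, and the point at 28% of the stretch of the path in which the bonds change has an electronic energy at B3LYP-D3(BJ)/def2-SVP in the gas phase of 22.1 kcal/mol above the complex of the two partners, with 2.24 Å for N9-C6 (bond order 0.25), 2.20 Å for N3-C8 (0.28).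

How high is the barrier? The climb comes out as a barrier of 22.1 kcal/mol above the complex of the two partners, in electronic energy at B3LYP-D3(BJ)/def2-SVP in the gas phase, and beside it stands a barrier of 25.6 kcal/mol above the complex of the two partners, in electronic energy at ωB97M-V/def2-TZVP//B3LYP-D3(BJ)/def2-SVP in the gas phase.

How much of their change have the two forming bonds made by the transition state? The two forming bonds have made 21% of their change in bond order at the transition state, on average: by that measure (under 40% early, over 60% late) it is early; where it lies on the way, in per cent of the stretch, is another measure.

What do the distances between N9 and C6 and between N3 and C8 look like near the close of the stretch in which the bonds change? The point at 96% of the stretch of the path in which the bonds change has an electronic energy at B3LYP-D3(BJ)/def2-SVP in the gas phase of 43.6 kcal/mol below the complex of the two partners, with 1.48 Å for N9-C6 (bond order 1.13), 1.44 Å for N3-C8 (1.20).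

From the point at 96% of that stretch the energy has 22.0 kcal/mol yet to fall to the minimum at the product end of the path. The calculation gives a -65.6 kcal/mol reaction energy between the minima at the two ends of the path, in electronic energy at B3LYP-D3(BJ)/def2-SVP in the gas phase.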